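`c1cncc([C:4](c2cccnc2)=[CH:2][CH2:5][N:8]=[N+:6]=[N-:3])c1`

Note to self, the azide with the two pyridine rings. C4 carries both pyridine rings and a double bond to C2. C2 carries one hydrogen and connects to C5, a methylene carbon. C5 holds the azide group through N8, and the chain of N8, N6 and N3 ends at N3, the terminal nitrogen with the formal negative charge.

The reaction as drawn: `c1cncc([C:4](c2cccnc2)=[CH:2][CH2:5][N:8]=[N+:6]=[N-:3])c1>>c1cncc([C:4](c2cccnc2)([N:3]=[N+:6]=[N-:8])[CH:2]=[CH2:5])c1`.

As drawn, from left to right, this step is a [3,3]-sigmatropic shift of an allylic azide (Winstein rearrangement).

On the drawing, N3-C4 forms and N8-C5 breaks. C5-C2 rises to a double bond and C2-C4 drops to a single bond. In the product, C4 holds both pyridine rings and the azide group, and C2 and C5 make up a terminal vinyl group.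

What stays open: how high is the saddle point between these two ends? How far does that number move when the kind of energy changes? From which zero is it counted? Where does the step end up?

For the first answer I need a convention. Energies are given in electronic energy at ωB97M-V/def2-TZVP//B3LYP-D3(BJ)/def2-SVP in the gas phase, unless something else is named, and a barrier is counted from the reactant at its lowest located minimum. The saddle point comes out at a barrier of 29.0 kcal/mol in electronic energy above the reactant at its lowest located minimum at ωB97M-V/def2-TZVP//B3LYP-D3(BJ)/def2-SVP in the gas phase. This is where the ladder of energy kinds starts.

With zero-point energy in the count, the saddle point stands at a barrier of 27.4 kcal/mol in electronic energy with zero-point energy above the reactant at its lowest located minimum at ωB97M-V/def2-TZVP//B3LYP-D3(BJ)/def2-SVP in the gas phase. The next rung is enthalpy, with a barrier of 27.0 kcal/mol in enthalpy above the reactant at its lowest located minimum at ωB97M-V/def2-TZVP//B3LYP-D3(BJ)/def2-SVP in the gas phase.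

The free energy of activation is the difference in free energy between the transition state and the reactant, the quantity that enters the rate of the step. The first free-energy entry is a barrier of 29.1 kcal/mol in free energy (harmonic, 1 atm) above the reactant at its lowest located minimum at ωB97M-V/def2-TZVP//B3LYP-D3(BJ)/def2-SVP in the gas phase. Treating the low modes after Grimme brings a barrier of 28.2 kcal/mol in free energy (low modes after Grimme, 1 atm) above the reactant at its lowest located minimum at ωB97M-V/def2-TZVP//B3LYP-D3(BJ)/def2-SVP in the gas phase. The standard state is the remaining switch, and with harmonic modes the calculation lands on a barrier of 29.1 kcal/mol in free energy (harmonic, 1 M) above the reactant at its lowest located minimum at ωB97M-V/def2-TZVP//B3LYP-D3(BJ)/def2-SVP in the gas phase. The low-mode version of that standard state stands at a barrier of 28.2 kcal/mol in free energy (low modes after Grimme, 1 M) above the reactant at its lowest located minimum at ωB97M-V/def2-TZVP//B3LYP-D3(BJ)/def2-SVP in the gas phase.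

Now the zero of the count. This step has one molecule at its start. Every number so far starts from the zero named in the convention. The minimum at the reactant end of the path is a starting point of its own, and from it the calculation reports a barrier of 29.0 kcal/mol in electronic energy above the minimum at the reactant end of the path at ωB97M-V/def2-TZVP//B3LYP-D3(BJ)/def2-SVP in the gas phase.

Where does the step lead? The step shows a reaction energy of 8.6 kcal/mol in electronic energy between the minima at the two ends of the path at B3LYP-D3(BJ)/def2-SVP in the gas phase. The path closes with a reaction energy of 6.6 kcal/mol in electronic energy between the minima at the two ends of the path at ωB97M-V/def2-TZVP//B3LYP-D3(BJ)/def2-SVP in the gas phase.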